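`C1C[C:9]1([OH:3])[CH2:1][C:8]#[N:4]`

Two bonds have to break and one has to form. O3-H3 breaks, C9-C1 breaks, and N4-H3 forms. The starting molecule is `C1C[C:9]1([OH:3])[CH2:1][C:8]#[N:4]`: C9 belongs to a three-membered carbon ring and carries both the hydroxyl group O3-H3 and the methylene carbon C1, which in turn holds the cyano group made of C8 and N4.

What do these changes leave? With C9-C1 cut, the molecule falls into two parts. One is `C1C[C:9]1=[O:3]`, in which O3-C9 rises to a double bond. The other is `[NH:4]=[C:8]=[CH2:1]`, in which the former H3 now sits on N4, C1-C8 rises to a double bond, and C8-N4 drops to a double bond.

How are the reacting atoms arranged at the saddle point? H3 has to travel from O3 to N4 while the chain O3, C9, C1, C8, N4 links the two ends. Counting H3 with these five gives the answer: at the saddle point the reacting atoms form a ring of six atoms.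

On which footing do the energies stand? For everything below, the level is B3LYP-D3(BJ)/def2-SVP in the gas phase and the energies are given in electronic energy, unless something else is named; a barrier is counted from the minimum at the reactant end of the path. The saddle point and the minima on both sides were optimised there, and every other level is a single point on those geometries.

How high is the climb at the geometry's own level, and where does the path end? The calculation gives a 55.2 kcal/mol barrier in electronic energy above the minimum at the reactant end of the path at B3LYP-D3(BJ)/def2-SVP in the gas phase. For the two fragments against the starting molecule it gives a reaction energy of 39.7 kcal/mol in electronic energy between the minima at the two ends of the path at B3LYP-D3(BJ)/def2-SVP in the gas phase.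

What happens when the dispersion term is taken away from the same functional and basis set? The calculation then gives a 56.1 kcal/mol barrier in electronic energy above the minimum at the reactant end of the path at B3LYP/def2-SVP//B3LYP-D3(BJ)/def2-SVP in the gas phase, with a reaction energy of 37.9 kcal/mol in electronic energy between the minima at the two ends of the path at B3LYP/def2-SVP//B3LYP-D3(BJ)/def2-SVP in the gas phase. As the calculation has it, at B3LYP-D3(BJ)/def2-SVP, in electronic energy, the D3(BJ) dispersion term moves the barrier, counted from the minimum at the reactant end of the path, by 0.8 kcal/mol, which counts as about the same.

What does the next functional, with its own basis set, give? Here the calculation finds a 63.7 kcal/mol barrier in electronic energy above the minimum at the reactant end of the path at M06-2X/def2-TZVP//B3LYP-D3(BJ)/def2-SVP in the gas phase, beside a reaction energy of 47.4 kcal/mol in electronic energy between the minima at the two ends of the path at M06-2X/def2-TZVP//B3LYP-D3(BJ)/def2-SVP in the gas phase. Against the geometry's own level, going from B3LYP-D3(BJ)/def2-SVP to M06-2X/def2-TZVP//B3LYP-D3(BJ)/def2-SVP, in electronic energy in the gas phase, raises the barrier, counted from the minimum at the reactant end of the path, by 8.5 kcal/mol.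

And the remaining functional? The calculation gives a 63.7 kcal/mol barrier in electronic energy above the minimum at the reactant end of the path at ωB97M-V/def2-TZVP//B3LYP-D3(BJ)/def2-SVP in the gas phase, and a reaction energy of 45.5 kcal/mol in electronic energy between the minima at the two ends of the path at ωB97M-V/def2-TZVP//B3LYP-D3(BJ)/def2-SVP in the gas phase. In this case, going from B3LYP-D3(BJ)/def2-SVP to ωB97M-V/def2-TZVP//B3LYP-D3(BJ)/def2-SVP, in electronic energy in the gas phase, raises the barrier, counted from the minimum at the reactant end of the path, by 8.5 kcal/mol.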